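For the step `O=[C:1]1[CH:3]=[C:5](c2ccccc2)[C@H:4]1Br>>O=[C:1]=[CH:3]/[C:5](c1ccccc1)=[CH:4]\Br`, how high is the barrier and what does the transition state look like?

Seeing the bromine on C4, the forecaster reasoned that its lone pairs should donate into the orbital developing at the breaking bond. As drawn, from left to right, this step is an electrocyclic ring opening of a cyclobutenone to a vinylketene.

The reactant is a four-membered ring. Its atoms are C1, C3, C5 and C4, with C1 bearing the carbonyl oxygen, C5 the phenyl group and C4 the bromine. C3 and C5 share the ring double bond. Reading across the arrow, C1-C4 breaks, C1-C3 rises to a double bond, C5-C4 rises to a double bond and C3-C5 drops to a single bond. C1 ends as the central carbon of the ketene.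

The forecaster expected the bromine to lower the barrier relative to the same ring without substituents. It reasoned that the phenyl group on C5 should help too, since conjugation with the emerging C5-C4 double bond would already be building at the transition state. The forecaster argued that C1 should take on ketene character readily. The forecaster concluded that these effects together should keep the barrier down.

The transition state would show a ring twisting open, with the breaking bond stretched a middling share of its total change. The forecaster assumed that the donor bromine would keep the saddle point from lying unusually late, and it judged that the transition state should be central. From that picture the forecaster inferred a distance for C1-C4.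

Now the energy. For what follows, barriers are counted from the reactant at its lowest located minimum; unless something else is named they are given in electronic energy, in the gas phase, at ωB97M-V/def2-TZVP//B3LYP-D3(BJ)/def2-SVP. The climb for this opening comes out as a barrier of 34.0 kcal/mol in electronic energy above the reactant at its lowest located minimum at ωB97M-V/def2-TZVP//B3LYP-D3(BJ)/def2-SVP in the gas phase. The blind forecast of 25.0 kcal/mol for the barrier in electronic energy above the reactant at its lowest located minimum at ωB97M-V/def2-TZVP//B3LYP-D3(BJ)/def2-SVP in the gas phase lies 9.0 kcal/mol under the calculated value. The step as a whole comes with a 1.1 kcal/mol reaction energy in electronic energy between the separate, relaxed molecules of the two sides at ωB97M-V/def2-TZVP//B3LYP-D3(BJ)/def2-SVP in the gas phase.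

Next, the geometry of the breaking bond. The optimised structures have C1-C4 at 1.57 Å at the reactant end of the path and C1-C4 at 2.17 Å at the transition state. The forecast of 2.12 Å for C1-C4 is 0.05 Å shorter than the calculated value and counts as a hit.

How far have the bonds come at the saddle point? Here bond orders are Wiberg bond orders in the IAO basis and charges are IAO charges, at B3LYP-D3(BJ)/def2-SVP. In the breaking ring bond the calculation finds C1-C4 with a bond order of 0.38 at the transition state, and C1-C4 has made 62% of its change in bond order. The three bonds that shift their order show C1-C3 with a bond order of 1.36, C5-C4 with a bond order of 1.30 and C3-C5 with a bond order of 1.33. At one end of the breaking bond stands C1 with a charge of 0.37 e at the reactant end of the path, and then C1 with a charge of 0.42 e at the transition state. At the other end stands C4 with a charge of -0.20 e at the reactant end of the path, and then C4 with a charge of -0.32 e at the transition state. Along the path the bonds change in one stage. As to the place of the saddle point on the path, the blind forecast that the transition state would be central does not hold: the saddle point is late.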